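In `[CH2:6]=[S+:5][O-:2].N#C[C:1]#[C:7]C#N>>N#C[C:1]1=[C:7](C#N)[O:2][S:5][CH2:6]1` two bonds have to be made, C6-C1 and O2-C7, and none has to be broken outright. As drawn, from left to right, this step is a 1,3-dipolar cycloaddition of a sulfine (a thiocarbonyl oxide) to an alkyne. The sulfine `[CH2:6]=[S+:5][O-:2]` is a three-atom chain with S5 in the middle: it is doubly bonded to the methylene carbon C6 and singly bonded to O2. As drawn, S5 carries a formal positive charge and O2 a formal negative charge, and C6 bears two hydrogens and no other group. The alkyne `N#C[C:1]#[C:7]C#N` has its triple bond between C1 and C7, and each of these two carbons bears one cyano group. The alkyne is therefore symmetric as drawn, and the labels alone tell C1 from C7. The cyano groups take no part in the bond changes: both nitrile triple bonds stand unchanged on each side of the arrow. The new bonds join the two ends of the sulfine to the two alkyne carbons, C6 to C1 and O2 to C7. In the same step C6-S5 drops to a single bond, and the triple bond C1-C7 becomes a double bond. The product `N#C[C:1]1=[C:7](C#N)[O:2][S:5][CH2:6]1` holds a new five-membered ring of C1, C7, O2, S5 and C6, with its one double bond at C1-C7. In it, C1 bears a cyano group and C6, C7 bears a cyano group and O2, S5 is a neutral sulfur with two single bonds, and O2 is a neutral ring oxygen. The geometries come from B3LYP-D3(BJ)/def2-SVP; the barriers, electronic energies in the gas phase, count from the separated molecules. 10.3 kcal/mol at B3LYP-D3(BJ)/def2-SVP, 18.9 kcal/mol at ωB97M-V/def2-TZVP: this step's barrier moves by +8.6 kcal/mol between the two. That move has a median of +10.6 kcal/mol in its class (511 steps computed alike) and runs from +9.5 kcal/mol to +11.7 kcal/mol in eight of ten: this step lies under the lower end of that span. For a next step of this class computed alike: add the class's median to the barrier at B3LYP-D3(BJ)/def2-SVP and allow for 1.1 kcal/mol: so near the sum came to the barrier at ωB97M-V/def2-TZVP in eight of ten or more of these steps. Held against this step: the sum, 20.9 kcal/mol, lies 2.0 kcal/mol from the barrier at ωB97M-V/def2-TZVP, 18.9 kcal/mol: outside the allowance.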